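The bonds to be made and broken carry the atom labels of the reaction as drawn: `C/[CH:4]=[CH:9]/[CH:2]=[CH2:8].O=C1C=CC(=O)[CH:6]=[C:5]1F>>C[C@@H:4]1[CH:9]=[CH:2][CH2:8][C@:5]2(F)C(=O)C=CC(=O)[C@H:6]12`. As drawn, from left to right, this step is a Diels-Alder reaction. C8-C5 and C4-C6 are the two bonds to be made, each joining a carbon of one molecule to a carbon of the other. No bond breaks outright; four bonds change order. One molecule, `[CH2:8]=[CH:2]/[CH:9]=[CH:4]/C`, is an open chain of five carbons. Its double bonds are C4-C9 and C2-C8, joined by the single bond C2-C9. C8 is a methylene end, and C4 carries one hydrogen and the methyl group. The other molecule, `O=C1C=CC(=O)[C:5](F)=[CH:6]1`, is a para-benzoquinone bearing one fluorine: a six-membered ring with two carbonyl groups opposite each other. Its reacting double bond is C5-C6. C5 carries the fluorine and is bonded to one carbonyl carbon, while C6 carries a hydrogen and is bonded to the other. The methylene end C8 thus meets the fluorine-bearing C5, and the methyl-bearing C4 meets the hydrogen-bearing C6. C2-C9 rises to a double bond. C8-C2, C9-C4 and C5-C6 each drop to a single bond. The transition state is endo, and at this saddle point the reacting atoms form a ring of six atoms. The product, `C[C@@H:4]1[CH:9]=[CH:2][CH2:8][C@:5]2(F)C(=O)C=CC(=O)[C@H:6]12`, has a new six-membered carbocycle fused to the quinone ring along C5-C6, with its double bond at C2-C9. C5 now bears the fluorine and C8, C6 bears its hydrogen and C4, and C4 bears the methyl group and C6. Electronic energies in the gas phase, barriers from the separated molecules; both levels on geometries from B3LYP-D3(BJ)/def2-SVP. This step's barrier is 7.1 kcal/mol at B3LYP-D3(BJ)/def2-SVP and 11.8 kcal/mol at B3LYP-D3(BJ)/def2-TZVP: it moves by +4.7 kcal/mol. The class's own record, 3,831 steps computed alike: a median move of +4.1 kcal/mol, eight of ten from +3.3 kcal/mol to +5.1 kcal/mol: this step lies inside that span. Add the class's median to a barrier at B3LYP-D3(BJ)/def2-SVP: in eight of ten or more of these steps the sum lay within 1.0 kcal/mol of the barrier at B3LYP-D3(BJ)/def2-TZVP; on a next step of the class allow for as much. For this step too the sum came within the allowance: 11.2 kcal/mol, 0.6 kcal/mol from its barrier at B3LYP-D3(BJ)/def2-TZVP.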